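`CC[C:4]([CH:3]=[CH2:8])=[CH2:6].O=C[CH:9]=[CH2:2]`

Student: When someone quotes a barrier for this cycloaddition, how high is it, and at which level?

Tutor: Start with the ring of six reacting atoms at the saddle point: C8, C3, C4 and C6 from the diene `C=CC(=C)CC`, and C9 and C2 from its partner `C=CC=O`. Written with labels, the step is `CC[C:4]([CH:3]=[CH2:8])=[CH2:6].O=C[CH:9]=[CH2:2]>>CC[C:4]1=[CH:3][CH2:8][C@@H:9](C=O)[CH2:2][CH2:6]1`. Two new bonds form, C8-C9 and C6-C2. Inside the diene, C8-C3 drops to a single bond and C4-C6 drops to a single bond, while C3-C4 rises to a double bond. In the aldehyde partner, C9-C2 drops to a single bond. The ethyl group stays on C4 and the aldehyde group stays on C9, and the product `CCC1=CC[C@@H](C=O)CC1` holds a ring of six carbon atoms. The saddle point that was located is the exo one, with the diene s-cis.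

Now to your question. The saddle point and the minima on both sides were optimised at B3LYP-D3(BJ)/def2-SVP, and each other level is a single point on those structures. What does each level give for the barrier? What does it give for the reaction energy? By how much does each differ from the level of the geometries?

A convention comes before any energy: barriers are counted from the separated molecules; unless something else is named they are given in electronic energy, in the gas phase, at B3LYP-D3(BJ)/def2-SVP. For the barriers, keeping the structures of the saddle point and of the minima on both sides as B3LYP-D3(BJ)/def2-SVP gave them, the barrier in electronic energy above the separated molecules in the gas phase is 9.8 kcal/mol at B3LYP-D3(BJ)/def2-SVP, 15.9 kcal/mol at ωB97X-D/6-311+G(d,p) and 13.9 kcal/mol at ωB97X-D/def2-SVP.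

The reaction energies come next. At the level of the geometries the calculation gives a reaction energy in electronic energy between the separate, relaxed molecules of the two sides at B3LYP-D3(BJ)/def2-SVP in the gas phase that comes to -45.5 kcal/mol. Keeping the basis set and changing the functional, we get a reaction energy in electronic energy between the separate, relaxed molecules of the two sides at ωB97X-D/def2-SVP//B3LYP-D3(BJ)/def2-SVP in the gas phase that comes to -53.5 kcal/mol. With the other basis set the result is a reaction energy in electronic energy between the separate, relaxed molecules of the two sides at ωB97X-D/6-311+G(d,p)//B3LYP-D3(BJ)/def2-SVP in the gas phase that comes to -47.3 kcal/mol.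

Then the shifts of the barrier, in that same order of levels. Set against B3LYP-D3(BJ)/def2-SVP, ωB97X-D/def2-SVP//B3LYP-D3(BJ)/def2-SVP raises the barrier, counted from the separated molecules, by 4.0 kcal/mol, both in electronic energy in the gas phase. Set against B3LYP-D3(BJ)/def2-SVP, ωB97X-D/6-311+G(d,p)//B3LYP-D3(BJ)/def2-SVP raises the barrier, counted from the separated molecules, by 6.1 kcal/mol, both in electronic energy in the gas phase.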